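What has to happen in the step `N/[N:6]=[C:4](\N)[C:1](=[O:2])[NH:7]N>>N[N:6]([C:4](N)=[C:1]=[O:2])[NH:7]N`, and what does its barrier say for a next step of its class? What changes in this step is this: a nitrogen-nitrogen bond forms, a carbon-nitrogen bond breaks, a carbon-carbon single bond becomes a double bond and a carbon-nitrogen double bond becomes a single bond; the class of this step holds steps that start from one molecule, taken from a public data set and computed anew, that share one pattern of such changes with it. Of a structure only the changing bonds, and which of them have an atom in common, decide on membership; 9 non-hydrogen atoms is the largest member's size. The bond to be made is N7-N6 and the bond to be broken is N7-C1. The reactant is an open chain with a hydrazide at one end: C1 is a carbonyl carbon that carries O2, C4 and N7, and N7 carries one hydrogen and a terminal amino group. C4 carries an amino group of its own and is joined to N6 by a double bond, and N6 carries another amino group. C1 and N6 are both bonded to C4, so the unit made up of N7 and its amino group passes from one neighbour of C4 to the other. At the saddle point N7, N6, C4 and C1 form a ring of four atoms, with O2 outside it. C1-C4 rises to a double bond and C4-N6 drops to a single bond. The product is a ketene: C1 is now bonded to C4 and O2, each by a double bond, and carries no nitrogen. N6 now bears three single bonds, to C4, to N7 and to its amino group, and the new N7-N6 bond gives a chain of four nitrogen atoms. Counted from the minimum at the reactant end of the path: electronic energies, gas phase, geometries from B3LYP-D3(BJ)/def2-SVP throughout. +1.5 kcal/mol: by so much this step's barrier moves from B3LYP-D3(BJ)/def2-SVP, 83.7 kcal/mol, to ωB97M-V/def2-TZVP, 85.2 kcal/mol. The class's own record, 67 steps computed alike: a median move of +2.0 kcal/mol, eight of ten from -0.9 kcal/mol to +4.8 kcal/mol: this step lies inside that span. A median move of +2.0 kcal/mol is less than the scatter around it: the allowance counts for more than the median; for a next step computed alike expect the barrier at ωB97M-V/def2-TZVP within 2.9 kcal/mol of its barrier at B3LYP-D3(BJ)/def2-SVP plus the class's median: the sum lay that near in eight of ten or more of the steps counted. With nothing added this step's barriers at B3LYP-D3(BJ)/def2-SVP and at ωB97M-V/def2-TZVP lie 1.5 kcal/mol apart; with the median added the sum reads 85.7 kcal/mol and misses by 0.5 kcal/mol: within the allowance. This step is itself among the 67 steps counted.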